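How does the ring close in `Fc1cc(F)cc(-c2ccc[c:2]([N:9]=[N+:5]=[N-:4])[n:7]2)c1>>Fc1cc(F)cc(-c2ccc[c:2]3[n:9][n:5][n:4][n:7]23)c1`, and how high is the barrier on the way there?

One bond has to be made, N7-N4, and nothing has to be broken. Look at what that asks of each end. N7 is the nitrogen of the six-membered ring, and in the reactant as drawn it has two neighbours: C2 and the ring carbon that carries the difluorophenyl group. N4 is the terminal atom of the azide chain N9, N5, N4, which hangs on C2, and it has one neighbour, N5. In the product N7 has three neighbours and N4 has two.

Now walk the new ring: N7, C2, N9, N5, N4, and back to N7. That is five atoms, so a five-membered ring closes, made of four nitrogens and one carbon, and it shares the atoms C2 and N7 with the six-membered ring.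

Then look at C2-N9. In the reactant it is a single bond from the ring to the chain, and in the closed ring it gains double-bond character. The third bond to watch is N5-N4, between the middle atom of the chain and its terminal atom. The formal charges go as well: the reactant carries a plus on N5 and a minus on N4, and the product is drawn with none.

No atom enters or leaves. All three azide nitrogens stay in the molecule, so this is an isomerisation of one molecule in one step, with one saddle point between the two minima. The difluorophenyl group stands aside: none of its atoms is labelled and none of its bonds changes.

So what does it cost to bring N4 and N7 into a bond?

Each number in a solvent rests on single points at the gas-phase geometries, in electronic energy at B3LYP-D3(BJ)/def2-SVP, and is set against the gas phase; the barrier is counted from the minimum at the reactant end of the path; up to 0.5 kcal/mol counts as about the same.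

For the closure of N7-N4 the calculation finds a barrier of 21.2 kcal/mol in the gas phase.

The conductor-like model lowers the barrier by 1.3 kcal/mol in acetonitrile and lowers it by 0.7 kcal/mol in toluene.

SMD lowers the barrier by 2.1 kcal/mol in acetonitrile and lowers it by 1.2 kcal/mol in toluene.

Between the conductor-like model and SMD the barrier differs most for acetonitrile: by 0.8 kcal/mol, SMD's being the lower.

The charges are IAO charges.

The labelled atoms are, as drawn, C2 and N7 of the six-membered ring and the three azide nitrogens N9, N5 and N4, and the bonds that change at them are N7-N4, C2-N9 and N5-N4.

The labelled atoms bear 0.37 e less charge, whatever its sign, at the transition state than at the reactant end of the path.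

In every 100 steps computed alike whose labelled atoms bear over 0.10 e less charge, signs aside, at the transition state, acetonitrile in the conductor-like model lowers the barrier in 31, raises it in 34 and leaves it about the same in 35: this step belongs to the 31 with the lower barrier; in SMD acetonitrile lowers this step's barrier.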